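Start with what the forecaster could see, and what it could not. It had the drawing, the bonds that change, the level and the medium, and it had no number from the calculation. You have the same drawing in front of you: `CC(C)O[C@H](C)[CH:8]=[O+:2][BH3-:4]>>CC(C)O[C@H](C)[CH2:8][O:2][BH2:4]`.

The step drawn here, read from left to right, is a hydride shift from boron to carbon in the Lewis adduct of a borane and a carbonyl compound.

What can you read off the left side? B4 carries three hydrogens, H4 among them, and a negative formal charge. It sits on O2, which carries a positive formal charge and a double bond to C8. C8 has one hydrogen and joins a carbon that bears a methyl group and an isopropoxy group. On the right, both formal charges are gone and C8 has a second hydrogen. Which bonds must change? H4-C8 forms, B4-H4 breaks, and C8-O2 drops to a single bond.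

How would you reason from that alone? The forecaster reasoned that the shift should be easy because H4 already lay close to C8. It reasoned that the negative charge on boron would weaken B4-H4. The forecaster thought the oxygen bound to boron would strongly activate C8. The isopropoxy group was thought to polarise C8 further. The forecaster pictured the reactant as a high-energy charged complex and the product as a neutral molecule. The forecaster reasoned that so strongly downhill a step should pull the transition state toward the reactant side. That should leave B4-H4 stretched only a little and H4-C8 still long. The forecaster concluded that the transition state should be early. It guessed a figure for the barrier and one for each of those two lengths.

Now open the calculation. The level is PBE0-D3(BJ)/def2-TZVP//B3LYP-D3(BJ)/def2-SVP in the gas phase and the energies are given in electronic energy, unless something else is named; a barrier is counted from the reactant at its lowest located minimum.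

Take the two ends of the step together: the calculation arrives at a reaction energy in electronic energy between the separate, relaxed molecules of the two sides at PBE0-D3(BJ)/def2-TZVP//B3LYP-D3(BJ)/def2-SVP in the gas phase that comes to -38.9 kcal/mol.

And how high is the climb between them? The answer is a 12.9 kcal/mol barrier in electronic energy above the reactant at its lowest located minimum at PBE0-D3(BJ)/def2-TZVP//B3LYP-D3(BJ)/def2-SVP in the gas phase. The blind forecast of 7.0 kcal/mol for the barrier in electronic energy above the reactant at its lowest located minimum at PBE0-D3(BJ)/def2-TZVP//B3LYP-D3(BJ)/def2-SVP in the gas phase was 5.9 kcal/mol too low.

What does the geometry look like? Go to the carbon side. The path finishes on an H4-C8 distance of 1.10 Å at the product end of the path, and the optimised transition state shows an H4-C8 distance of 2.08 Å at the transition state. The forecast of 1.50 Å for H4-C8 was 0.58 Å too short.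

Now cross to the boron side. The path opens with a B4-H4 distance of 1.22 Å at the reactant end of the path, and the transition state shows a B4-H4 distance of 1.24 Å at the transition state. The forecast of 1.38 Å for B4-H4 was 0.14 Å too long.

Lengths are one measure, so what do the electrons say? Charges are IAO charges and bond orders are Wiberg bond orders in the IAO basis, at B3LYP-D3(BJ)/def2-SVP. For the two bonds that form and break, you find H4-C8 with a bond order of 0.07 at the transition state and B4-H4 with a bond order of 0.87. Around O2, the same structure has C8-O2 with a bond order of 1.52 and B4-O2 with a bond order of 0.56. Along the path the bonds change in one stage, and the computed structure has a synchronicity of 0.61 at the transition state.

How far has the reaction come at the top? H4-C8 has covered 4% of the way to its product bond order at the transition state, and B4-H4 has covered 10% of the way to its product bond order. On average the two forming and breaking bonds stand at 7% of their change in bond order. The blind forecast that the transition state would be early holds: this is an early transition state.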